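I need two new bonds in `C1C[N+:5]([O-:9])=[CH:4]C1.C[C:7](C(F)(F)F)=[CH2:3]>>C[C@@:7]1(C(F)(F)F)[O:9][N:5]2CCC[C@H:4]2[CH2:3]1`: C4-C3 and O9-C7. Nothing in the drawing breaks outright. C4-N5 drops to a single bond. C3-C7 drops to a single bond. As drawn, from left to right, this step is a 1,3-dipolar cycloaddition of a nitrone to an alkene.

I read the partners now. `[O-:9][N+:5]1=[CH:4]CCC1` is a five-membered ring with N5 inside it, O9 on N5, and a double bond from N5 to C4. N5 carries the formal plus charge and O9 the formal minus charge. `[CH2:3]=[C:7](C)C(F)(F)F` has a methylene end, C3, and its other alkene carbon, C7, bears a methyl group and a trifluoromethyl group. C4 holds one hydrogen and C3 holds two. C4 meets C3. O9 meets C7. These contacts close a new five-membered ring of O9, N5, C4, C3 and C7. In the product `C[C@:7]1(C(F)(F)F)[CH2:3][C@@H:4]2CCC[N:5]2[O:9]1` that ring shares C4-N5 with the old ring. C4 and C7 are drawn as stereocentres.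

Now the path between these ends. The saddle point is endo, and there the reacting atoms form a ring of five atoms. I take that saddle point and the minima on both sides as optimised at B3LYP-D3(BJ)/def2-SVP in gas phase. Every other level is a single point on those same structures.

Two questions are open. How high is the barrier at each level? What does each change of level do to it?

I fix my convention here: unless the sentence names something else, read every energy as electronic energy at B3LYP-D3(BJ)/def2-SVP in the gas phase and every barrier as measured from the separated molecules. Shifts come first, counted from the level of the geometry. I start with the dispersion term. At B3LYP-D3(BJ)/def2-SVP, in electronic energy, the D3(BJ) dispersion term lowers the barrier, counted from the separated molecules, by 8.3 kcal/mol. Now I take a level with another name and another basis set. In electronic energy in the gas phase, the change from B3LYP-D3(BJ)/def2-SVP to M06-2X/6-311+G(d,p)//B3LYP-D3(BJ)/def2-SVP raises the barrier, counted from the separated molecules, by 4.2 kcal/mol. One level remains. In electronic energy in the gas phase, the change from B3LYP-D3(BJ)/def2-SVP to PBE0-D3(BJ)/def2-TZVP//B3LYP-D3(BJ)/def2-SVP raises the barrier, counted from the separated molecules, by 4.3 kcal/mol.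

I have the shifts. Now the barriers themselves, in the same order. I start where the structures came from, and the calculation gives a barrier that comes to 5.6 kcal/mol in electronic energy above the separated molecules at B3LYP-D3(BJ)/def2-SVP in the gas phase. Next in line stands a barrier that comes to 13.9 kcal/mol in electronic energy above the separated molecules at B3LYP/def2-SVP//B3LYP-D3(BJ)/def2-SVP in the gas phase. Then I write down a barrier that comes to 9.8 kcal/mol in electronic energy above the separated molecules at M06-2X/6-311+G(d,p)//B3LYP-D3(BJ)/def2-SVP in the gas phase. The final entry is a barrier that comes to 9.9 kcal/mol in electronic energy above the separated molecules at PBE0-D3(BJ)/def2-TZVP//B3LYP-D3(BJ)/def2-SVP in the gas phase.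

What about the two ends of the path? I keep the order of levels. I begin with a reaction energy that comes to -30.4 kcal/mol in electronic energy between the separate, relaxed molecules of the two sides at B3LYP-D3(BJ)/def2-SVP in the gas phase. Next comes a reaction energy that comes to -22.8 kcal/mol in electronic energy between the separate, relaxed molecules of the two sides at B3LYP/def2-SVP//B3LYP-D3(BJ)/def2-SVP in the gas phase. Then I note a reaction energy that comes to -35.6 kcal/mol in electronic energy between the separate, relaxed molecules of the two sides at M06-2X/6-311+G(d,p)//B3LYP-D3(BJ)/def2-SVP in the gas phase. The final entry is a reaction energy that comes to -31.0 kcal/mol in electronic energy between the separate, relaxed molecules of the two sides at PBE0-D3(BJ)/def2-TZVP//B3LYP-D3(BJ)/def2-SVP in the gas phase. Endo and exo go by the alkene's methyl group here, and not by its trifluoromethyl group.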